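Let us begin with what the forecaster had on its desk: the structures, the bonds that change, the level, the medium and the question. What could it not see? Any number from the calculation, so no energy, no length and no charge. Here is the reaction that you and the forecaster both start from: `CC(C)c1cc[c:6]([N:7]=[N+:5]=[N-:1])[n:8]c1>>CC(C)c1cc[c:6]2[n:7][n:5][n:1][n:8]2c1`. As drawn, from left to right, this step is an azide-tetrazole ring closure.

Read the left side with me. The azide chain runs N7, N5, N1 and hangs from C6 of a pyridine ring. N8 is the ring nitrogen next to C6, and the ring also carries an isopropyl group. On the right, N1 is joined to N8, so the chain has closed onto the ring nitrogen. The one bond drawn as new is N8-N1. The product has a five-membered ring fused to the six-membered one.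

What would you reason from that alone? The forecaster reasoned that the lone pair on N8 would attack N1. It reasoned that N8 would be held near N1 with the azide syn to the ring nitrogen, so the cost of the approach should be small. It judged that an azide attached to the electron-poor C6 would be less willing to bend, and it thought this would keep the barrier from being trivially low. The forecaster concluded that these two effects would fix the barrier. And where on the path should the transition state lie? The forecaster expected a mild energy gain from the closure, and it concluded that the transition state should be central. It expected N8-N1 there to be shorter than a nonbonded contact and longer than the finished bond.

Now turn to the calculation. What does the path look like? The path runs in one stage. Its transition state carries a single imaginary frequency of 264i cm-1.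

How high is the climb? Barriers are counted from the minimum at the reactant end of the path; unless something else is named they are given in electronic energy, in the gas phase, at ωB97M-V/def2-TZVP//B3LYP-D3(BJ)/def2-SVP. For this closure the calculation gives a barrier in electronic energy above the minimum at the reactant end of the path at ωB97M-V/def2-TZVP//B3LYP-D3(BJ)/def2-SVP in the gas phase that comes to 19.8 kcal/mol. The blind forecast of 21.0 kcal/mol for the barrier in electronic energy above the minimum at the reactant end of the path at ωB97M-V/def2-TZVP//B3LYP-D3(BJ)/def2-SVP in the gas phase lies 1.2 kcal/mol over the calculated value and counts as a hit. And the overall energy balance of the step? Here you find a reaction energy in electronic energy between the minima at the two ends of the path at ωB97M-V/def2-TZVP//B3LYP-D3(BJ)/def2-SVP in the gas phase that comes to -5.6 kcal/mol.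

How close are the two nitrogens at the saddle point? Start from the finished ring, which has an N8-N1 distance of 1.35 Å at the product end of the path. The optimised structure of the transition state shows an N8-N1 distance of 1.99 Å at the transition state. The forecast of 1.95 Å for N8-N1 is 0.04 Å shorter than the calculated value and counts as a hit.

What happens to the electrons on the two atoms joining up? Charges are IAO charges and bond orders are Wiberg bond orders in the IAO basis, at B3LYP-D3(BJ)/def2-SVP. You start from N8 with a charge of -0.31 e at the reactant end of the path and arrive at N8 with a charge of -0.18 e at the transition state. On the azide end, the pair is N1 with a charge of -0.14 e at the reactant end of the path and N1 with a charge of -0.08 e at the transition state.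

How far have the bonds come? The computed structure has a bond order of 0.44 for N8-N1, beside a bond order of 1.17 for C6-N7 and a bond order of 2.09 for N5-N1. N8-N1 has covered 36% of the way to its product bond order. The blind forecast that the transition state would be central does not hold: the transition state is early.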